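The methyl member: `[CH:3]#[N+:7][S-:9].C[CH:4]=[CH2:6]>>C[C@H:4]1[CH:3]=[N:7][S:9][CH2:6]1`. The methoxycarbonyl member: `[CH:3]#[N+:7][S-:9].COC(=O)[CH:4]=[CH2:6]>>COC(=O)[C@H:4]1[CH:3]=[N:7][S:9][CH2:6]1`. One class holds both reactions shown: taken from left to right as drawn, either one is a 1,3-dipolar cycloaddition of a nitrile sulfide to an alkene.

One group is changed: C4 carries a methyl group in the methyl member and a methoxycarbonyl group in the methoxycarbonyl member. On the left-hand side of each reaction stand two molecules: the nitrile sulfide, with the chain C3, N7, S9 and formal charges on N7 and S9, and an alkene, with its double bond between C4 and C6. On the right-hand side stands one molecule, a five-membered ring of three carbons, one nitrogen and one sulfur, with no formal charges. In both reactions two bonds are new: C3-C4 forms and S9-C6 forms. C4-C6 drops to a single bond, and C3-N7, drawn triple on the left, is drawn double on the right. The changed group sits directly on C4, an atom whose bonds change, on both sides: on an alkene carbon at the left, and on the ring carbon bonded to C3 and C6 at the right.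

Lower means more negative or less positive, and a lower member is named only where the two differ by more than 1.0 kcal/mol; either member's reaction energy is a difference between the separate, relaxed molecules of the two sides: right-hand side less left-hand side; the four numbers rest on the structures optimised in the gas phase; the four reaction energies are electronic energies, computed at B3LYP-D3(BJ)/def2-SVP. The reaction energies in the gas phase are -46.1 kcal/mol (the methyl member) and -44.7 kcal/mol (the methoxycarbonyl member): a difference of 1.4 kcal/mol, and the methyl member lies lower. In a conductor-like polarizable continuum model of toluene the methyl member shows a reaction energy of -45.3 kcal/mol, the methoxycarbonyl member one of -43.5 kcal/mol; the methyl member's reaction energy is the lower of the two, by 1.8 kcal/mol. On paper, the methoxycarbonyl member's reaction forwards and the methyl member's backwards add up to an exchange, whose energy is the methoxycarbonyl member's reaction energy less the methyl member's. From the gas phase to the conductor-like model of toluene, +0.8 kcal/mol is the shift of the methyl member's reaction energy and +1.2 kcal/mol that of the methoxycarbonyl member's; that takes the difference from +1.4 kcal/mol to +1.8 kcal/mol: a change of 0.4 kcal/mol. For 1,131 pairs from 621 reactions of the class, signs aside, the median is 1.4 kcal/mol for a reaction energy's shift and 0.4 kcal/mol for a difference's change, and 0.8 kcal/mol bounds the change in eight pairs out of ten; of 879 pairs with a lower member in the gas phase, that member is still the lower in the conductor-like model of toluene in 854, the other one in 1, and the call is too close in 24; this pair was itself counted. For one more pair from the class, estimate the difference in the conductor-like model of toluene by the one in the gas phase; eight times out of ten the two lie within 0.8 kcal/mol; the lower member stays the lower in 854 of 879 pairs that can be ranked; the 0.4 kcal/mol of a difference compares with 1.4 kcal/mol for a reaction energy on its own: at least double; whether the continuum model is right in itself, these counts do not say. For this pair the rule is off by 0.4 kcal/mol, a miss within the 0.8 kcal/mol that covers eight pairs in ten; the methyl member stays the lower member, in the gas phase and in the conductor-like model of toluene.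

How often such an estimate holds was counted on some computed cases of the class; for further cases it may hold less often.

With the geometries unchanged, a better level, ωB97M-V/def2-TZVP, gives gas-phase reaction energies of -53.2 kcal/mol for the methyl member and -51.7 kcal/mol for the methoxycarbonyl member.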